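`CC(C)(C)[N:3]=[N+:2]=[N-:8].C[C:4]#[C:6]Br>>CC(C)(C)[n:3]1[n:2][n:8][c:4](C)[c:6]1Br`

`C[Si](C)(C)C[N:3]=[N+:2]=[N-:8].C[C:4]#[C:6]Br>>C[Si](C)(C)C[n:3]1[n:2][n:8][c:4](C)[c:6]1Br`

Read from left to right, both reactions drawn here are of one class: each is a 1,3-dipolar cycloaddition of an azide to an alkyne.

The single change between the two structures is the group on N3: the tert-butyl member carries a tert-butyl group there, the (trimethylsilyl)methyl member a (trimethylsilyl)methyl group. In the tert-butyl member, a quaternary carbon bearing three methyl groups is bonded directly to N3. In the (trimethylsilyl)methyl member, a methylene carbon is bonded to N3, and that carbon bears a silicon atom with three methyl groups. N3 gains a bond in the reaction: the changed group stands on a reacting atom. The rest is common to both members. Each azide is a chain of three nitrogen atoms, N3, N2 and N8, drawn with a formal positive charge on N2 and a formal negative charge on N8. The partner is one alkyne, with a methyl group on C4, a bromine atom on C6, and the triple bond C6-C4 between them. Two bonds form: N3-C6 and N8-C4. No atom leaves, and no bond is drawn as breaking. Each product is a triazole, a ring of five atoms in the order N3, N2, N8, C4, C6, and the bromine atom on C6 stands next to the substituted N3.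

Both members' barriers are counted from the separated molecules; the geometries come from the gas phase for both media; the numbers compared are electronic energies at B3LYP-D3(BJ)/def2-SVP; at 1.0 kcal/mol or less a gap counts as too close to call. The tert-butyl member comes to a barrier of 16.3 kcal/mol in the gas phase, the (trimethylsilyl)methyl member to one of 13.5 kcal/mol; the gap is 2.8 kcal/mol, and the lower barrier is the (trimethylsilyl)methyl member's. The barriers in a conductor-like polarizable continuum model of toluene are 17.5 kcal/mol for the tert-butyl member and 14.7 kcal/mol for the (trimethylsilyl)methyl member; between the two lies a gap of 2.8 kcal/mol, the (trimethylsilyl)methyl member being the lower. With the change of medium the tert-butyl member's barrier moves by +1.2 kcal/mol and the (trimethylsilyl)methyl member's by +1.2 kcal/mol: taken as the (trimethylsilyl)methyl member's barrier less the tert-butyl member's, the gap is -2.8 kcal/mol before the change and after, no move to the tenth. With 420 pairs of 327 reactions of this class counted, the same change of medium moves a barrier by 1.2 kcal/mol in the median and a pair's gap by 0.2 kcal/mol, sizes without sign; eight of ten gaps move by 0.5 kcal/mol or less; counted over the 226 pairs whose gap is called in the gas phase: the same order in the conductor-like model of toluene in 201, the other order in none, too close to call in 25; the count holds this pair too. When a further pair of the class is taken up, take the gap in the gas phase as the estimate of the gap in the conductor-like model of toluene, usually to within 0.5 kcal/mol; a barrier by itself moves by 1.2 kcal/mol in the median, at least twice as far as a gap (0.2 kcal/mol); none of these numbers says how accurate the continuum model is. Worked on this pair: a move of 0.0 kcal/mol, within the 0.5 kcal/mol that eight of ten keep; the order of the two holds, with the (trimethylsilyl)methyl member the lower in the gas phase as in the conductor-like model of toluene.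

How often such an estimate holds was counted on some computed cases of the class; for further cases it may hold less often.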